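Notes to self on the azide plus alkene step, `N#CC[N:9]=[N+:2]=[N-:7].CC(C)C[CH:1]=[CH2:5]>>CC(C)C[C@@H:1]1[N:7]=[N:2][N:9](CC#N)[CH2:5]1`.

Start with what sits where. In `N#CC[N:9]=[N+:2]=[N-:7]` the three nitrogens run N9, N2, N7. N9 carries the methylene group that leads on to the cyano group; N2 is the middle atom with the formal positive charge; N7 is the free end with the formal negative charge. In `CC(C)C[CH:1]=[CH2:5]` the double bond is C1-C5. C5 is the unsubstituted methylene end, C1 carries one hydrogen and the isobutyl chain. So the substituted nitrogen N9 meets the bare carbon C5, and the terminal nitrogen N7 meets the substituted carbon C1.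

Bookkeeping from the drawings: N9-C5 forms and N7-C1 forms. C5-C1 drops to a single bond, and N9-N2 drops to a single bond as well. The formal charges on N2 and N7 are gone in the product `CC(C)C[C@H:1]1[CH2:5][N:9](CC#N)[N:2]=[N:7]1`, where a double bond is drawn between N2 and N7. C1 becomes a stereocentre. At the saddle point the reacting atoms form a ring of five atoms: N9, N2, N7, C1, C5.

What is open: how high is the barrier for this step, and how far does the answer depend on the level that is asked? The saddle point and the minima on both sides were optimised once only, and every other level is a single point on those geometries. Convention for everything below: barriers are counted from the separated molecules; unless something else is named they are given in electronic energy, in the gas phase, at B3LYP-D3(BJ)/def2-SVP.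

At the geometry's own level the calculation finds a barrier of 11.7 kcal/mol in electronic energy above the separated molecules at B3LYP-D3(BJ)/def2-SVP in the gas phase. The product side comes with a reaction energy of -32.2 kcal/mol in electronic energy between the separate, relaxed molecules of the two sides at B3LYP-D3(BJ)/def2-SVP in the gas phase.

What is the dispersion term's part in that barrier? Here at B3LYP-D3(BJ)/def2-SVP, in electronic energy, the D3(BJ) dispersion term lowers the barrier, counted from the separated molecules, by 7.4 kcal/mol. With the term left off, the result is a barrier of 19.0 kcal/mol in electronic energy above the separated molecules at B3LYP/def2-SVP//B3LYP-D3(BJ)/def2-SVP in the gas phase, alongside a reaction energy of -25.9 kcal/mol in electronic energy between the separate, relaxed molecules of the two sides at B3LYP/def2-SVP//B3LYP-D3(BJ)/def2-SVP in the gas phase.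

Next the same functional with the other basis set. On the same geometries this comes out as a barrier of 15.4 kcal/mol in electronic energy above the separated molecules at B3LYP-D3(BJ)/def2-TZVP//B3LYP-D3(BJ)/def2-SVP in the gas phase. As a shift, set against B3LYP-D3(BJ)/def2-SVP, B3LYP-D3(BJ)/def2-TZVP//B3LYP-D3(BJ)/def2-SVP raises the barrier, counted from the separated molecules, by 3.7 kcal/mol, both in electronic energy in the gas phase. For the reaction energy I note a reaction energy of -25.9 kcal/mol in electronic energy between the separate, relaxed molecules of the two sides at B3LYP-D3(BJ)/def2-TZVP//B3LYP-D3(BJ)/def2-SVP in the gas phase.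

Then the two levels with the other functional, one basis set after the other. One of them yields a barrier of 14.7 kcal/mol in electronic energy above the separated molecules at M06-2X/6-31G(d)//B3LYP-D3(BJ)/def2-SVP in the gas phase. Against the starting level, set against B3LYP-D3(BJ)/def2-SVP, M06-2X/6-31G(d)//B3LYP-D3(BJ)/def2-SVP raises the barrier, counted from the separated molecules, by 3.0 kcal/mol, both in electronic energy in the gas phase. Its product side is a reaction energy of -39.8 kcal/mol in electronic energy between the separate, relaxed molecules of the two sides at M06-2X/6-31G(d)//B3LYP-D3(BJ)/def2-SVP in the gas phase.

The remaining level has a barrier of 16.7 kcal/mol in electronic energy above the separated molecules at M06-2X/6-311+G(d,p)//B3LYP-D3(BJ)/def2-SVP in the gas phase. Its reaction energy entry is a reaction energy of -36.1 kcal/mol in electronic energy between the separate, relaxed molecules of the two sides at M06-2X/6-311+G(d,p)//B3LYP-D3(BJ)/def2-SVP in the gas phase. For the shift, set against B3LYP-D3(BJ)/def2-SVP, M06-2X/6-311+G(d,p)//B3LYP-D3(BJ)/def2-SVP raises the barrier, counted from the separated molecules, by 5.0 kcal/mol, both in electronic energy in the gas phase.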